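Question: how does the allyl group of `[CH2:7]=[CH:4][CH2:2][O:11][c:10]1cc[cH:8][c:3](CC)[cH:9]1` travel from oxygen to the ring carbon C9, where on that path does the transition state lie, and how high is it?

Start from the drawn structures, with labels `CC[c:3]1[cH:8]cc[c:10]([O:11][CH2:2][CH:4]=[CH2:7])[cH:9]1>>CC[C:3]1=[CH:8]C=C[C:10](=[O:11])[C@@H:9]1[CH2:7][CH:4]=[CH2:2]`. The reactant is a benzene ring that carries an allyloxy group on C10 and an ethyl group on C3. C9 bears one hydrogen and is bonded to both C10 and C3. The allyl chain runs from O11 through the methylene C2 and the middle carbon C4 to the terminal methylene C7. In the product `[CH2:2]=[CH:4][CH2:7][C@H:9]1[C:10](=[O:11])C=C[CH:8]=[C:3]1CC` the chain is attached to C9 through C7. The new bond C9-C7 forms and O11-C2 breaks. C10-O11 rises to a double bond, giving a ketone, and C2-C4 rises to a double bond while C4-C7 drops to a single bond. C9 becomes a carbon with four single bonds, so the ring is a cyclohexadienone. Six of the labelled atoms, O11, C2, C4, C7, C9 and C10, make up the ring of the transition state, which has the boat shape; C3 and C8 lie outside it.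

What would one expect from the structures alone? The forecaster reasoned that a boat arrangement should cost something over its chair alternative. It reasoned further that giving up the benzene ring's special stabilisation should add to the barrier. The forecaster judged that the ethyl group would matter little for the height. On timing, the forecaster argued that the carbon-oxygen bond is the weaker and more polarised of the two (mistakenly as to strength, since it is no weaker than the dienone's new carbon-carbon bond), and that the developing carbonyl at C10 should help it stretch. The ring was expected to be reluctant to pyramidalise C9, so bond breaking should run in front of bond making. The forecaster pictured both bonds changing in a single event without an intermediate, and it reasoned that the saddle point would sit in the middle of the change.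

Now follow the path from the reactant end. Two conventions are needed: what follows is electronic energy at B3LYP-D3(BJ)/def2-SVP in the gas phase wherever nothing else is named, with each barrier counted from the minimum at the reactant end of the path, and by bond order is meant the Wiberg bond order in the IAO basis, by charge the IAO charge. Look at the two ends of the allyl chain, C2 at the oxygen and C7 opposite C9: 23% into the stretch of the path in which the bonds change, the electronic energy at B3LYP-D3(BJ)/def2-SVP in the gas phase stands at 28.2 kcal/mol above the minimum at the reactant end of the path; C9-C7 is 2.55 Å long (bond order 0.09), O11-C2 is 1.80 Å long (0.66). On the sequence of the two bonds, the blind forecast that O11-C2 would change before C9-C7 along the path holds: along the path O11-C2 changes before C9-C7.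

Next comes the top of the path. The saddle point stands as a 36.9 kcal/mol barrier in electronic energy above the minimum at the reactant end of the path at B3LYP-D3(BJ)/def2-SVP in the gas phase. A single-point energy on the same geometry yields a 43.9 kcal/mol barrier in electronic energy above the minimum at the reactant end of the path at ωB97M-V/def2-TZVP//B3LYP-D3(BJ)/def2-SVP in the gas phase. For the height, the blind forecast of 36.0 kcal/mol for the barrier in electronic energy above the minimum at the reactant end of the path at B3LYP-D3(BJ)/def2-SVP in the gas phase was 0.9 kcal/mol too low, which counts as a hit. Concerning its place along the path, the blind forecast that the transition state would be central holds: judged by how far the bond changes have come, the transition state is central.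

Beyond the top, look again at the same two contacts: 76% into the stretch of the path in which the bonds change, the electronic energy at B3LYP-D3(BJ)/def2-SVP in the gas phase stands at 33.1 kcal/mol above the minimum at the reactant end of the path; C9-C7 is 2.01 Å long (bond order 0.62), O11-C2 is 2.37 Å long (0.10). The blind forecast that the path would run in one stage holds: the path runs in one stage.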